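Looking at `[CH2:7](C)[c:6]1nc2n(cnc2c(N(C)C)n1)Cc1ccc(cc1)C.O=C1[N:4]([O:2])C(c2ccccc21)=O>>c1cc(Cn2cnc3c2n[c:6](nc3N(C)C)[CH:7]C)ccc1C.c1cccc2c1C([N:4](C2=O)[OH:2])=O`, the forecaster thought that the electrophilic oxygen radical of the phthalimide oxyl should pull H7 off C7. As drawn, the step is a hydrogen atom transfer to the phthalimide N-oxyl radical. The forecaster had the drawings, the bonds that change, the method and the questions, and no number.

As drawn, C7 is the methylene carbon of the ethyl group on ring carbon C6, and H7 is one of its two hydrogens. The C7-H7 bond breaks and the H7-O2 bond forms.

The forecaster expected the radical left on C7 to spread into the ring like a benzylic radical. It reasoned that this should weaken the C7-H7 bond to roughly the strength of the new oxygen-hydrogen bond. It concluded that the step should be close to thermoneutral. The forecaster thought that the ring nitrogens beside C6 would set up a mild polar mismatch with the oxyl. It expected the dimethylamino group and the fused imidazole ring to offset part of that mismatch. It reasoned that overlap with the ring should cost some reorganisation at the transition state. The forecaster expected loss of zero-point energy in the stretching mode to lower the barrier, and it expected the tighter transition state to add a free energy penalty. The forecaster reasoned that a nearly thermoneutral step should give a transition state close to central. It expected both bonds to be stretched, and it thought the oxygen distance should be the shorter of the two because of the smaller radius of oxygen.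

Barriers count from the complex of both partners, in gas-phase free energy (low modes treated after Grimme, 298 K, 1 atm). The origin of both geometries and energies is a neural network potential named OrbMol v2. The potential stands in for ωB97M-V/def2-TZVPD. Every electronic energy holds a correction from a small network taught on like steps at the potential's target DFT level.

How high does the step stand? The computation shows a barrier that comes to 20.2 kcal/mol. The blind guess of 14.0 kcal/mol for the barrier ended up 6.2 kcal/mol too low. Next comes a 6.7 kcal/mol reaction energy between the minima at either end, with the products together as one complex. At this level and between these minima, the step is more uphill than the forecaster's guess of close to thermoneutral. The start is one located arrangement of the partners, in one conformer, which need not be the lowest.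

Now the bonds around the moving hydrogen. For the bond from C7 into the ring, the computed structures have C7-C6 of length 1.51 Å in the path's first minimum, a C7-C6 distance of 1.48 Å at the transition state and a C7-C6 distance of 1.42 Å at the path's end. The N4-O2 bond of the oxyl shows N4-O2 measuring 1.25 Å in the path's first minimum, an N4-O2 distance of 1.32 Å in the transition structure and an N4-O2 distance of 1.36 Å at the path's product end.

The bond that breaks comes with C7-H7 at 1.09 Å at the reactant end and a C7-H7 distance of 1.32 Å at the transition state. The forecast of 1.29 Å for C7-H7 lay 0.03 Å too short. On the oxygen side, the computation gives H7-O2 of length 0.97 Å at the end of the path and an H7-O2 distance of 1.22 Å in the transition structure. The forecast of 1.21 Å for H7-O2 lay 0.01 Å too short. The thermal terms come from the uncorrected potential.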